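`CC/[CH:7]=[CH:8]/[CH2:3][B:6](CC)CC>>CC[C@H:7]([CH:8]=[CH2:3])[B:6](CC)CC`

`CC[B:6](CC)[CH2:3]/[CH:8]=[CH:7]/Cl>>CC[B:6](CC)[C@H:7](Cl)[CH:8]=[CH2:3]`

Read from left to right, both reactions drawn here are of one class: each is a 1,3-borotropic shift of an allylboron compound.

What stays the same: in the ethyl member and the chloro member alike, boron atom B6 carries two ethyl groups that take no part in the bond changes, and its third bond goes to a methylene carbon, C3. C3 is attached to C8, and C8 is double-bonded to C7, so each reactant is a three-carbon allyl chain with boron on one end. In both reactions B6-C7 forms and B6-C3 breaks. In the same step, C8-C7 drops to a single bond and C3-C8 rises to a double bond. Boron ends up on the opposite end of the allyl chain.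

The one group that is changed sits on C7: an ethyl group in the ethyl member, a chlorine atom in the chloro member. It stands directly on an atom of the new bond to boron. Each product ends in a terminal alkene with C3 as its methylene end. C7 is now a saturated carbon bearing boron, hydrogen, C8 and the varied group, and it is drawn as a stereocentre.

The zero of both barriers is the reactant at its lowest located minimum; at 1.0 kcal/mol or less a gap counts as too close to call; each structure is the one optimised in the gas phase, with the solvent model added by a single-point calculation; every barrier below is an electronic energy at B3LYP-D3(BJ)/def2-SVP.

In the gas phase, the ethyl member has a barrier of 13.8 kcal/mol and the chloro member one of 15.1 kcal/mol, a gap of 1.3 kcal/mol with the ethyl member as the lower.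

The ethyl member's barrier stands at 13.6 kcal/mol and the chloro member's at 14.9 kcal/mol in a conductor-like polarizable continuum model of acetonitrile; between the two lies a gap of 1.3 kcal/mol, the ethyl member being the lower.

Set against the gas phase, the conductor-like model of acetonitrile moves the ethyl member's barrier by -0.2 kcal/mol and the chloro member's by -0.2 kcal/mol; the gap, the chloro member's barrier less the ethyl member's, stays at +1.3 kcal/mol: unchanged to the tenth.

For the 130 pairs counted in this class, which 95 reactions make up, a barrier's move has a median size of 2.6 kcal/mol, a gap's move one of 0.3 kcal/mol, and eight of ten gaps move by no more than 0.5 kcal/mol; of the 88 pairs whose gap is called in the gas phase, the order in the conductor-like model of acetonitrile is the same in 82, the reverse in none and too close to call in 6; this pair is one of those counted.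

Turning to a further pair of the class, the gap in the gas phase carries over to the conductor-like model of acetonitrile as it is, within 0.5 kcal/mol in eight cases of ten; a barrier by itself moves by 2.6 kcal/mol in the median, at least twice as far as a gap (0.3 kcal/mol); these numbers are on the change of medium alone, not on how true the continuum model is.

The gap of this pair moves by 0.0 kcal/mol, which lies within the 0.5 kcal/mol that covers eight cases of ten; the pair's order holds: the ethyl member has the lower barrier in the gas phase and in the conductor-like model of acetonitrile.

How often such an estimate holds was counted on some computed cases of the class; for further cases it may hold less often.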